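The bonds that have to be made and broken stand in the reaction as drawn: `COC(=O)[C:4](C#N)=[N+:5]=[N-:7].FC(F)(F)[C:8]#[CH:3]>>COC(=O)[C@:4]1(C#N)[N:5]=[N:7][C:8](C(F)(F)F)=[CH:3]1`. Two bonds form, C4-C3 and N7-C8. No bond breaks outright, as every pair of atoms joined at the start is still joined at the end. C4-N5 drops to a single bond. C3-C8 drops to a double bond. N5-N7 is drawn as a double bond on both sides.

What are the two molecules that meet here? `COC(=O)[C:4](C#N)=[N+:5]=[N-:7]` is the diazo compound: its chain runs C4, N5, N7, with a formal positive charge on N5 and a formal negative charge on N7. `[CH:3]#[C:8]C(F)(F)F` is a terminal alkyne, with C8 and C3 joined by the triple bond.

As drawn, from left to right, this step is a 1,3-dipolar cycloaddition of a diazo compound to an alkyne.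

What sits on the reacting atoms? C4 carries two groups, the ester group and the cyano group, each attached through its own carbon, and it bears no hydrogen. N5 and N7 carry no group at all. On the alkyne, C8 carries the trifluoromethyl group and C3 carries a hydrogen.

Which end of the alkyne meets which end of the diazo chain? The carbon end of the chain, C4, joins C3, the alkyne carbon with the hydrogen. The terminal nitrogen, N7, joins C8, the alkyne carbon with the trifluoromethyl group.

What does the product look like? `COC(=O)[C@@:4]1(C#N)[CH:3]=[C:8](C(F)(F)F)[N:7]=[N:5]1` holds a five-membered ring, and going round it one meets C4, N5, N7, C8 and C3 before coming back to C4. The formal charges of the diazo chain are gone. C4 now has four different neighbours, namely the ester carbon, the cyano carbon, N5 and C3, and it is drawn as a stereocentre. C8 stands between N7 and C3 and still carries the trifluoromethyl group. C3 still carries its hydrogen and stands next to C4, the carbon with the ester and cyano groups.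

What do the reacting atoms make up on the path between these two structures? At the saddle point they form a ring of five atoms.

A bond's progress is the share made of its change in Wiberg bond order from end to end of the path; the energies, electronic, in the gas phase, at B3LYP-D3(BJ)/def2-SVP, count from the complex of the two partners. 22.6 kcal/mol up to the saddle point, -33.1 kcal/mol from end to end of the path. The saddle point has C4-C3 at 2.22 Å (bond order 0.31) and N7-C8 at 2.18 Å (bond order 0.30).

There the two forming bonds have come 29% of their way on the mean; in its class, 233 steps computed alike, the median is 27% and eight of ten lie between 23% and 30%: this step lies at the upper edge of that span, within a point of its end. Of these steps the half with a reaction energy of -44.0 kcal/mol or under has its saddle points at a median of 25%, the other half at 28%: in this class the bonds have come less far at the saddle points of the more downhill steps; this step is of the less downhill half. Beside two other classes computed alike, from the most downhill on, each with its median reaction energy and the median of how far the bonds have come at its saddle points: this step's class, 233 steps: -44.0 kcal/mol, 27%; a [2+2] cycloaddition of two ketenes to a 4-alkylidene beta-lactone (the diketene type), 251 steps: -30.8 kcal/mol, 33%; a cheletropic loss of sulfur dioxide from a 3-sulfolene to a diene, 408 steps: +1.1 kcal/mol, 54%. A next step of this step's class has 4 points to allow for around the class's median: eight of ten or more of its steps keep within that; less far the more downhill that next step is. At the more reliable ωB97M-V/def2-TZVP the median reaction energy for the cheletropic loss of sulfur dioxide from a 3-sulfolene to a diene would be about +14 kcal/mol in place of +1.1 kcal/mol.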